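`O=[C:9]=[CH:8]Br.FC(F)[CH:5]=[O:1]>>O=[C:9]1[C@H:8](Br)[C@H:5](C(F)F)[O:1]1`

`O=[C:9]=[CH:8]Br.O=[N+]([O-])c1cccc([CH:5]=[O:1])c1>>O=[N+]([O-])c1cccc([C@@H:5]2[C@H:8](Br)[C:9](=O)[O:1]2)c1`

One class holds both reactions shown: taken from left to right as drawn, either one is a [2+2] cycloaddition of a ketene with a carbonyl compound to a beta-lactone.

The single change between the two reactions is the group on C5: a difluoromethyl group in the difluoromethyl member, a 3-nitrophenyl group in the 3-nitrophenyl member. Two molecules stand on the left-hand side of each reaction. One is the ketene common to both members, in which C8 bears a bromine atom and a hydrogen atom and is doubly bonded to C9. The other is an aldehyde, whose carbonyl carbon C5 is doubly bonded to O1 and bears a hydrogen atom and the varied group. One molecule stands on the right-hand side of each reaction: a beta-lactone with a four-membered ring. That ring is closed by two new bonds, C8-C5 and C9-O1, which the left-hand side lacks. Gone are two double bonds: C8-C9 drops to a single bond, and C5-O1 drops to a single bond. The varied group stands directly on C5, an atom whose bonds change, on both sides: on the carbonyl carbon of the aldehyde on the left, and on the ring carbon between O1 and C8 on the right. In the difluoromethyl member, the atom attached to C5 is a carbon bearing two fluorine atoms. In the 3-nitrophenyl member, the atom attached to C5 belongs to a benzene ring, and the nitro group stands further off, meta to that attachment point.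

One definition serves both members: right-hand side less left-hand side, taken between the separate, relaxed molecules of the two sides; the level B3LYP-D3(BJ)/def2-SVP and electronic energy are common to the four reaction energies; structures are not part of the comparison: reactants and products are the gas-phase ones in both media; reaction energies are ranked with their signs, the more negative being the lower, and not ranked at 1.0 kcal/mol or less apart.

The difluoromethyl member's reaction energy in the gas phase amounts to -38.9 kcal/mol, the 3-nitrophenyl member's to -31.7 kcal/mol; the difference comes to 7.2 kcal/mol, and the lower value belongs to the difluoromethyl member.

In a conductor-like polarizable continuum model of toluene the difluoromethyl member shows a reaction energy of -39.6 kcal/mol, the 3-nitrophenyl member one of -32.2 kcal/mol; the two differ by 7.4 kcal/mol, with the difluoromethyl member the lower.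

The 3-nitrophenyl member's reaction energy less the difluoromethyl member's equals the energy of an exchange on paper, in which the 3-nitrophenyl member's reaction runs forwards and the difluoromethyl member's backwards.

On going from the gas phase to the conductor-like model of toluene the reaction energy of the difluoromethyl member shifts by -0.7 kcal/mol, the one of the 3-nitrophenyl member by -0.5 kcal/mol: the difference goes from +7.2 kcal/mol to +7.4 kcal/mol, a change of 0.2 kcal/mol.

In this class, where 461 pairs of 357 reactions are counted, this change of medium shifts a reaction energy by 0.2 kcal/mol and the difference within a pair by 0.2 kcal/mol, median sizes; in eight pairs out of ten the difference changes by at most 0.4 kcal/mol; 393 pairs can be ranked in the gas phase, and in the conductor-like model of toluene the ranking is unchanged in 387, reversed in none and lost, as too close, in 6; this pair was itself counted.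

Looking ahead to the next pair of this class, take the difference as it stands in the gas phase and use that value in the conductor-like model of toluene: eight pairs out of ten stay within 0.4 kcal/mol; in 387 of the 393 ranked pairs the lower member stays the same; for a single reaction energy the median shift, 0.2 kcal/mol, is not above the 0.2 kcal/mol by which a difference changes; the 0.4 kcal/mol reflects how the differences scatter, not how accurate the continuum model is.

This pair: a change of 0.2 kcal/mol in the difference, within the 0.4 kcal/mol that covers eight pairs in ten; and the difluoromethyl member keeps the lower reaction energy from the gas phase to the conductor-like model of toluene.

How often such an estimate holds was counted on some computed cases of the class; for further cases it may hold less often.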